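Which bonds does the step `FC(F)(F)[C:4]#[N+:9][O-:1].C[C@H](Br)[CH:2]=[O:8]>>C[C@H](Br)[C@@H:2]1[O:1][N:9]=[C:4](C(F)(F)F)[O:8]1` make and break, and what stands at its reacting atoms? As drawn, from left to right, this step is a 1,3-dipolar cycloaddition of a nitrile oxide to a carbonyl group. Two bonds form, C4-O8 and O1-C2, and no bond breaks as drawn. C4-N9 drops to a double bond, and O8-C2 drops to a single bond. Two molecules stand on the left side. The first is the nitrile oxide `[O-:1][N+:9]#[C:4]C(F)(F)F`, in which O1 carries a formal negative charge, N9 carries a formal positive charge, and C4 carries the trifluoromethyl group. The second is the aldehyde `C[C@H](Br)[CH:2]=[O:8]`, whose carbonyl carbon C2 bears a hydrogen and a neighbouring carbon; that neighbour carries a bromine, a methyl group and a hydrogen, and is drawn as a stereocentre. One molecule stands on the right side: `C[C@H](Br)[C@@H:2]1[O:1][N:9]=[C:4](C(F)(F)F)[O:8]1`, which has no formal charges. Its five-membered ring runs from C2 through O1, N9, C4 and O8 and back to C2, and so holds two oxygens, one nitrogen and two carbons. In this ring C2 bears two oxygens, and it is drawn as a new stereocentre. C4 bears O8, the ring nitrogen and the trifluoromethyl group. One set of geometries, optimised at B3LYP-D3(BJ)/def2-SVP, serves both levels; the comparison is of electronic energies in the gas phase; a reaction energy is the difference between the separate, relaxed molecules of the two sides. For this step the calculation gives a reaction energy of -34.4 kcal/mol at B3LYP-D3(BJ)/def2-SVP and of -43.2 kcal/mol at ωB97M-V/def2-TZVP; the shift is -8.8 kcal/mol. Among the 73 steps counted for this class, the median shift is -7.9 kcal/mol, with eight of ten between -9.0 kcal/mol and -6.8 kcal/mol; among those counted, this step lies inside that span. Given a further step of the class, the class's rule gives its reaction energy at ωB97M-V/def2-TZVP as the one at B3LYP-D3(BJ)/def2-SVP less 7.9 kcal/mol, give or take 1.1 kcal/mol, that span's farthest reach from its median; the margin tells how well the one level can stand in for the other in this class, not how accurate either is. On this step: -34.4 kcal/mol less 7.9 kcal/mol gives -42.3 kcal/mol, where ωB97M-V/def2-TZVP gives -43.2 kcal/mol; the difference, 0.9 kcal/mol, is inside the margin.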